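Notes to self, one step: `Clc1cccc([C:4]([CH:2]=[C:7]=[O:9])=[O:6])c1.C1C[C:3](=[O:8])C1>>Clc1cccc([C:4]2=[CH:2][C:7](=[O:9])[O:8][C:3]3(CCC3)[O:6]2)c1`.

On seeing the structures, the forecaster thought that the chain from O6 through C4 and C2 to C7 would act as a four-atom unit and that the carbonyl group of the ketone would be the two-atom unit.

The step drawn here, read from left to right, is a [4+2] cycloaddition of an alpha-oxoketene with a carbonyl compound to a 1,3-dioxin-4-one.

Partner A is `[O:9]=[C:7]=[CH:2][C:4](=[O:6])c1cccc(Cl)c1`, which bears C2, C4, O6, C7 and O9, and partner B is `[O:8]=[C:3]1CCC1`, which bears C3 and O8.

Reading the drawing: two bonds form, O6-C3 and C7-O8. C4-C2 rises to a double bond, while O6-C4, C2-C7 and C3-O8 each drop to a single bond. C4 carries the chlorinated aryl ring throughout. The product has a new six-membered ring, and the four-membered ring of the ketone stays in place.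

The forecaster reasoned that C7 would be strongly electrophilic because its in-plane pi system and the attached carbonyl would pull electron density away from it. It reasoned that O8 would bring lone pairs lying in the plane of the ketone, and that O8 reaching toward C7 would be the natural opening contact. The forecaster judged C3 to be only mildly electrophilic. It thought that O6 would stay a poor nucleophile until O8 had begun to push charge into the ketene framework. The forecaster expected C7-O8 at the transition state to lie roughly between a covalent bond and a van der Waals contact, and it expected O6-C3 to be much longer.

For the barrier, the forecaster reasoned that the aryl group on C4 would stabilize partner A and raise the barrier. It expected partner B to work the other way, with a carbonyl group more reactive than that of an ordinary ketone. It argued that C3 would gain from turning from a planar carbonyl carbon into a tetrahedral ring atom. The forecaster concluded that the step would be strongly exothermic because two weak pi bonds would give way to two new single bonds. It concluded that the transition state should therefore come early. The forecaster guessed one figure for the barrier and one for each of the two distances.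

Now the calculation. The saddle point between the two ends carries a single imaginary frequency of 148i cm-1. For the bond at the ketene carbon, the optimised structure has C7-O8 at 1.91 Å at the transition state. The forecast of 1.85 Å for C7-O8 is 0.06 Å shorter than the calculated value and counts as a hit. For the other new bond, the same structure has O6-C3 at 2.25 Å. The forecast of 2.30 Å for O6-C3 is 0.05 Å longer than the calculated value and counts as a hit. The finished ring has C7-O8 at 1.38 Å at the product end of the path and O6-C3 at 1.43 Å.

Now the energies. Energies are given in electronic energy at M06-2X/def2-TZVP//B3LYP-D3(BJ)/def2-SVP in the gas phase, unless something else is named, and a barrier is counted from the separated molecules. A second functional gives a barrier in electronic energy above the separated molecules at ωB97M-V/def2-TZVP//B3LYP-D3(BJ)/def2-SVP in the gas phase that comes to 2.4 kcal/mol. The value these notes run on is a barrier in electronic energy above the separated molecules at M06-2X/def2-TZVP//B3LYP-D3(BJ)/def2-SVP in the gas phase that comes to 3.5 kcal/mol. The blind forecast of 14.0 kcal/mol for the barrier in electronic energy above the separated molecules at M06-2X/def2-TZVP//B3LYP-D3(BJ)/def2-SVP in the gas phase lies 10.5 kcal/mol over the calculated value. Over the whole step the calculation has a reaction energy of -31.4 kcal/mol in electronic energy between the separate, relaxed molecules of the two sides at M06-2X/def2-TZVP//B3LYP-D3(BJ)/def2-SVP in the gas phase.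

Next, what the climb is made of. The electronic distortion energy of partner B at B3LYP-D3(BJ)/def2-SVP in the gas phase, 2.7 kcal/mol, is smaller than that of partner A, 16.4 kcal/mol. Set against that cost is an electronic interaction energy of -22.0 kcal/mol between the two distorted partners at the transition state at B3LYP-D3(BJ)/def2-SVP in the gas phase. The frontier orbitals come next: the gap from the HOMO of partner A to the LUMO of partner B at B3LYP-D3(BJ)/def2-SVP, 6.3 eV, is larger than the gap from the HOMO of partner B to the LUMO of partner A at B3LYP-D3(BJ)/def2-SVP, 4.7 eV.

Then charge and bond order. By bond order is meant the Wiberg bond order in the IAO basis, by charge the IAO charge, at B3LYP-D3(BJ)/def2-SVP. Between the two molecules, partner B has given up 0.16 e of charge at the transition state, and partner A has taken up 0.16 e of charge at the transition state. For the new bonds, the saddle point has a bond order of 0.32 for C7-O8 at the transition state and a bond order of 0.14 for O6-C3. In the old framework it has a bond order of 1.21 for C4-C2 and a bond order of 1.59 for O6-C4, along with a bond order of 1.43 for C2-C7 and a bond order of 1.65 for C3-O8. As a share of the full change, C7-O8 stands at 32% of its change in bond order, and O6-C3 stands at 14% of its change in bond order. On average the two forming bonds stand at 23% of their change in bond order. The blind forecast that the transition state would be early holds: this is an early transition state.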